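Which bonds have to be made and broken in `C/[N:4]=[N+:9](\C)[N-:2]C(=O)C(F)(F)F.C1CC1[CH:1]=[CH2:5]>>C[N:4]1[N:9](C)[N:2](C(=O)C(F)(F)F)[C@@H:1](C2CC2)[CH2:5]1`, and how high is the barrier of this step?

The step drawn here, read from left to right, is a 1,3-dipolar cycloaddition of an azimine to an alkene.

Two bonds have to be made: N4-C5 and N2-C1. Nothing breaks outright. N4-N9 drops to a single bond, and C5-C1 drops to a single bond.

Now look at the two molecules that carry these bonds. The azimine `C/[N:4]=[N+:9](\C)[N-:2]C(=O)C(F)(F)F` is an open chain of three nitrogen atoms: N4, N9 and N2. N4 stands at one end of the chain; it bears a methyl group and is joined to N9 by the double bond. N9 is the middle atom; it bears the second methyl group and carries the formal positive charge. N2 stands at the other end; it is joined to N9 by a single bond, carries the formal negative charge and bears a trifluoroacetyl group, which is a carbonyl carbon with a trifluoromethyl group on it.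

The alkene `C1CC1[CH:1]=[CH2:5]` has its double bond between C1 and C5. C5 is a methylene end with two hydrogens. C1 bears one hydrogen and a cyclopropyl group, a three-membered carbon ring. The trifluoroacetyl group and the cyclopropyl ring hold none of the changing bonds. The two ends of the azimine are the atoms that meet the alkene: N4 meets C5, and N2 meets C1. The saddle point computed for this step has the exo shape.

The product `C[N:4]1[N:9](C)[N:2](C(=O)C(F)(F)F)[C@@H:1](C2CC2)[CH2:5]1` holds one new five-membered ring of N4, N9, N2, C1 and C5, and both formal charges are gone. C1 is now a stereocentre in that ring.

Both barriers are electronic energies in the gas phase, counted from the separated molecules, on geometries from B3LYP-D3(BJ)/def2-SVP.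

+8.9 kcal/mol: by so much this step's barrier moves from B3LYP-D3(BJ)/def2-SVP, 2.4 kcal/mol, to ωB97M-V/def2-TZVP, 11.3 kcal/mol.

In its class, 154 steps computed alike, the same change comes to +7.6 kcal/mol in the median and to between +5.4 kcal/mol and +9.5 kcal/mol in eight of ten: this step lies inside that span.

What to allow for on a next step of this class computed alike: 2.2 kcal/mol around the barrier at B3LYP-D3(BJ)/def2-SVP with the class's median added, as in eight of ten or more of these steps.

Tried on this step: 10.0 kcal/mol expected, 11.3 kcal/mol found at ωB97M-V/def2-TZVP: off by 1.3 kcal/mol, inside the allowance.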